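`C[CH:2]=[N+:8]=[N-:6].C1C[CH:3]=[C:4](C2OCCO2)C1`

Two bonds have to be made, C2-C4 and N6-C3, in the reaction `C[CH:2]=[N+:8]=[N-:6].C1C[CH:3]=[C:4](C2OCCO2)C1>>C[C@H:2]1[N:8]=[N:6][C@H:3]2CCC[C@@:4]12C1OCCO1`. The step drawn here, read from left to right, is a 1,3-dipolar cycloaddition of a diazo compound to an alkene.

Take the two partners in turn. In `C[CH:2]=[N+:8]=[N-:6]` the carbon C2 carries a methyl group and one hydrogen and is doubly bonded to N8, the central nitrogen with the formal positive charge. N8 is doubly bonded in turn to N6, the terminal nitrogen with the formal negative charge. The chain C2, N8, N6 has three atoms, and its two ends are C2 and N6.

In `[CH:3]1=[C:4](C2OCCO2)CCC1` a ring of five carbons holds the double bond C4-C3. C3 carries one hydrogen. C4 carries no hydrogen; it bears a dioxolane ring, joined through the carbon that stands between the two oxygens of that ring.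

The drawn product `C[C@H:2]1[N:8]=[N:6][C@H:3]2CCC[C@:4]21C1OCCO1` joins the ends of the chain to the two alkene carbons. C2, N8, N6, C3 and C4 make up a new ring of five atoms, fused to the carbon ring along C4-C3. In the new ring C2-N8 drops to a single bond and C4-C3 drops to a single bond, while N8 and N6 stand joined by a double bond. C4 now has four carbon neighbours, and C2, C3 and C4 are each drawn with a defined configuration.

Now for the path, with C2-C4 and N6-C3 as the bonds to watch. Here, bond orders are Wiberg bond orders in the IAO basis. Along the path the bonds change in one stage. What follows is electronic energy at B3LYP-D3(BJ)/def2-SVP in the gas phase, with each barrier counted from the complex of the two partners, wherever nothing else is named.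

Where do C2, C4, N6 and C3 stand near the start of the stretch of the path? Once 3% of the stretch of the path in which the bonds change lies behind, the electronic energy at B3LYP-D3(BJ)/def2-SVP in the gas phase has come to 7.5 kcal/mol above the complex of the two partners; C2-C4 measures 2.71 Å (bond order 0.05), N6-C3 measures 2.60 Å (0.06).

Where does the transition state lie? The transition state is reached at 39% of the stretch of the path in which the bonds change.

How high does it stand? The computed climb is a 15.7 kcal/mol barrier at B3LYP-D3(BJ)/def2-SVP in the gas phase, in electronic energy, above the complex of the two partners, beside a 17.7 kcal/mol barrier at ωB97M-V/def2-TZVP//B3LYP-D3(BJ)/def2-SVP in the gas phase, in electronic energy, above the complex of the two partners.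

Is this transition state early or late? Early or late is judged here by the bond orders: on average the two forming bonds have come 32% of their way at the transition state (early under 40%, late over 60%), which makes it early; the place on the way, in per cent of the stretch, is a second measure.

C2 and C4 are the pair to read again, with N6 and C3. What lengths and bond orders do C2-C4 and N6-C3 show at a point beyond the transition state? Once 51% of the stretch of the path in which the bonds change lies behind, the electronic energy at B3LYP-D3(BJ)/def2-SVP in the gas phase has come to 13.8 kcal/mol above the complex of the two partners; C2-C4 measures 2.16 Å (bond order 0.48), N6-C3 measures 2.13 Å (0.45).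

From the point at 51% of that stretch the energy has 46.0 kcal/mol yet to fall to the minimum at the product end of the path. The calculation gives a -32.2 kcal/mol reaction energy at B3LYP-D3(BJ)/def2-SVP in the gas phase, in electronic energy, between the minima at the two ends of the path. This step's reaction energy is better taken from ωB97M-V/def2-TZVP, which on the same geometries gives -40.2 kcal/mol.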